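In `CC(=O)[N-:1][N+:8](C)=[CH2:3].CN(C)[CH:2]=[CH2:9]>>CC(=O)[N:1]1[N:8](C)[CH2:3][C@H:2](N(C)C)[CH2:9]1`, C3-C2 and N1-C9 have to be made, while C3-N8 drops to a single bond and C2-C9 drops to a single bond. The step drawn here, read from left to right, is a 1,3-dipolar cycloaddition of an azomethine imine to an alkene.

Start with the azomethine imine, `CC(=O)[N-:1][N+:8](C)=[CH2:3]`. Its three reacting atoms form a chain: N1, N8, C3. N1 carries the formal negative charge and an acetyl group, whose carbonyl stays untouched in this step. N8, the middle atom, carries the formal positive charge and a methyl group, and it is joined to N1 by a single bond as drawn. C3 is a methylene end, double-bonded to N8 and bearing two hydrogens. The two formal charges sit on neighbouring nitrogens, and the molecule is neutral overall.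

The alkene is `CN(C)[CH:2]=[CH2:9]`. C2 bears one hydrogen and a dimethylamino group, whose nitrogen carries two methyl groups. C9 is a methylene end with two hydrogens. The partners are joined end to end as drawn: C3 of the azomethine imine bonds to C2, the carbon with the dimethylamino group, and N1 bonds to C9, the methylene end of the alkene.

The product, `CC(=O)[N:1]1[CH2:9][C@@H:2](N(C)C)[CH2:3][N:8]1C`, has a new ring of five atoms: N1, N8, C3, C2 and C9. All the bonds of this ring are single, and the two formal charges are gone. N1 now bears the acetyl group, N8 and C9, while N8 bears its methyl group, N1 and C3. C2 is now a stereocentre, drawn with one configuration, bearing the dimethylamino group, one hydrogen, C3 and C9.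

Barriers from the separated molecules, in electronic energy, in the gas phase, on geometries optimised at B3LYP-D3(BJ)/def2-SVP. The barrier of this step: 23.5 kcal/mol at B3LYP/def2-SVP; 13.9 kcal/mol at B3LYP-D3(BJ)/def2-SVP; the move, -9.6 kcal/mol. Its class, 95 steps computed alike, has a median of -9.6 kcal/mol for that change, with eight of ten from -10.3 kcal/mol to -8.2 kcal/mol: this step lies inside that span. In eight of ten or more of these steps the class's median, added to the barrier at B3LYP/def2-SVP, gave the barrier at B3LYP-D3(BJ)/def2-SVP to within 1.4 kcal/mol: on a next step of the class computed alike allow for that much. For this step the sum is 13.9 kcal/mol and the barrier at B3LYP-D3(BJ)/def2-SVP 13.9 kcal/mol: 0.0 kcal/mol apart, within the allowance; taken as it is, the barrier at B3LYP/def2-SVP misses that at B3LYP-D3(BJ)/def2-SVP by 9.6 kcal/mol; this step is itself among the 95 steps counted.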